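`CC[C@:9]1(CC#N)[CH2:2][C:8](=O)[O:3]1`

What has to become of the bonds C2-C9, O3-C8, C2-C8 and C9-O3 in `CC[C@:9]1(CC#N)[CH2:2][C:8](=O)[O:3]1>>CC[C:9](CC#N)=[O:3].O=[C:8]=[CH2:2]`?

As drawn, from left to right, this step is a [2+2] cycloreversion of a beta-lactone to a ketene and a carbonyl compound.

What is the reactant made of? It holds a four-membered ring of C9, C2, C8 and O3. Going round that ring, O3 is joined to C9, C9 to C2, C2 to C8, and C8 back to O3. This makes O3 the ring oxygen of the lactone and C8 its carbonyl carbon.

What sits at each of these atoms? C9 carries no hydrogen: beyond O3 and C2 it bears an ethyl group and a cyanomethyl group, and it is drawn as a stereocentre. The cyanomethyl group is a methylene that links C9 to a cyano group. C2 is a ring methylene, with two hydrogens beyond its bonds to C8 and C9. C8 carries no hydrogen: its three neighbours are C2, O3 and the carbonyl oxygen outside the ring.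

Which bonds are lost? C2-C9 and O3-C8 break. These two ring bonds share no atom, so the four-membered ring comes apart into two fragments, one holding C9 and O3, the other holding C2 and C8. No bond forms between atoms that were unconnected in the reactant.

What is new in the products? C9-O3 rises to a double bond, and C9 is now the carbonyl carbon of the ketone `CCC(=O)CC#N`, with its ethyl and cyanomethyl groups and no stereocentre. C2-C8 rises to a double bond, and in the ketene `[CH2:2]=[C:8]=O` C8 bears two double bonds, one to C2 and one to its oxygen, while C2 is a methylene end.

The geometries come from B3LYP-D3(BJ)/def2-SVP; the barriers, electronic energies in the gas phase, count from the reactant at its lowest located minimum.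

From B3LYP/def2-SVP to B3LYP-D3(BJ)/def2-SVP this step's barrier goes from 55.5 kcal/mol to 54.2 kcal/mol: by -1.3 kcal/mol.

In its class, 161 steps computed alike, the same change comes to -0.6 kcal/mol in the median and to between -1.1 kcal/mol and 0.0 kcal/mol in eight of ten: this step lies under the lower end of that span.

A next step of this class computed alike: its barrier at B3LYP/def2-SVP plus the class's median, give or take 0.6 kcal/mol, is what to expect at B3LYP-D3(BJ)/def2-SVP: it held in eight of ten or more of these steps.

This step's own sum, 54.9 kcal/mol, misses its barrier at B3LYP-D3(BJ)/def2-SVP by 0.7 kcal/mol: more than the allowance.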